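Which groups sit on the reacting atoms of `C[C:1]#[N+:5][CH2-:3].CC(C)(Br)[CH:4]=[O:7]>>CC(C)(Br)[C@@H:4]1[C:1](C)=[N:5][CH2:3][O:7]1`? C1 carries a methyl group, and C3 is a methylene end. C4 carries one hydrogen and a carbon that bears bromine and two methyl groups.

The step drawn here, read from left to right, is a 1,3-dipolar cycloaddition of a nitrile ylide to a carbonyl group.

What are the two molecules on the left? The ylide is a chain of C1, N5 and C3 that holds a carbon-nitrogen triple bond. N5 carries a positive formal charge and C3 a negative one. Its partner is an aldehyde, with C4 and O7 as the carbonyl group.

What stands on the right? The product is a neutral five-membered ring that holds one oxygen and one nitrogen. The ring runs from C4 through C1, N5, C3 and O7 and closes back on C4.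

Which bonds differ between the two sides? Two bonds form: C1-C4 joins the ylide's methyl-bearing carbon to the carbonyl carbon, and C3-O7 joins the methylene end to the carbonyl oxygen. C4-O7 drops to a single bond. The ylide's triple bond appears as a carbon-nitrogen double bond in the ring, and both formal charges are gone. None of the drawn bonds breaks.

What is new at C4? It is a stereocentre in the product, drawn with one configuration, and its four partners are hydrogen, O7, C1 and the carbon bearing bromine.

By reaction energy is meant the difference between the separate, relaxed molecules of the two sides; all energies are electronic energies in the gas phase; only the level of the energy changes: the geometries are those of B3LYP-D3(BJ)/def2-SVP.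

For this step the calculation gives a reaction energy of -58.2 kcal/mol at B3LYP-D3(BJ)/def2-SVP and of -53.5 kcal/mol at B3LYP-D3(BJ)/def2-TZVP; the shift is +4.7 kcal/mol.

Over 51 counted steps of this class, the shift has a median of +4.8 kcal/mol, eight of ten from +3.8 kcal/mol to +7.0 kcal/mol; this step is among those counted and lies inside that span.

For a further step in this class, its reaction energy at B3LYP-D3(BJ)/def2-SVP plus 4.8 kcal/mol stands for the one at B3LYP-D3(BJ)/def2-TZVP; the margin is 2.2 kcal/mol, that span's farthest reach from its median; such a margin covers the move from one level to the other and says nothing of the error left at the second.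

On this step: -58.2 kcal/mol plus 4.8 kcal/mol gives -53.4 kcal/mol; the calculation at B3LYP-D3(BJ)/def2-TZVP has -53.5 kcal/mol, 0.1 kcal/mol away, inside the margin. This step's reaction energy is better taken from ωB97M-V/def2-TZVP, which on the same geometries gives -64.8 kcal/mol.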